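The 3-chlorophenyl member, then the cyclopropyl member: `C[Si:4](C)(C)[CH2:6][C:2](c1cccc(Cl)c1)=[O:8]>>C[Si:4](C)(C)[O:8][C:2](c1cccc(Cl)c1)=[CH2:6]` and `C[Si:4](C)(C)[CH2:6][C:2](C1CC1)=[O:8]>>C[Si:4](C)(C)[O:8][C:2](C1CC1)=[CH2:6]`.

Taken from left to right as drawn, each of the two reactions is a 1,3-shift of a silyl group from carbon to oxygen.

Same in both: a trimethylsilyl group with its silicon Si4, and the chain C6, C2, O8 that carries it. The left-hand side of each reaction is a ketone with the silyl group on the methylene carbon C6. The right-hand side of each is a silyl enol ether, with the silyl group on O8 and C6 as a terminal methylene. Told once for both reactions: Si4-O8 forms and Si4-C6 breaks. C6-C2 rises to a double bond. C2-O8 drops to a single bond.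

The one group that changes between the members is the one on C2. On the left-hand side it sits on the carbonyl carbon, on the right-hand side on the alkene carbon. Both times that is C2, itself an atom whose bonds change, with C6 and O8 as its neighbours and Si4 one atom beyond either of them. In the 3-chlorophenyl member, a benzene ring is joined to C2 through one ring carbon, and the chlorine stands two ring bonds from that carbon. In the cyclopropyl member, a three-membered carbon ring is joined to C2 through one ring carbon.

Two reaction energies within 1.0 kcal/mol of each other are too close to call; otherwise the more negative one is named as the lower; both reaction energies are defined alike: the difference between the reactant and the product, each at its lowest located minimum, with the left-hand side subtracted; structures are not part of the comparison: reactants and products are those optimised at B3LYP-D3(BJ)/def2-SVP for both levels; only the level changes; the reaction energies stay electronic and in the gas phase.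

The 3-chlorophenyl member's reaction energy at B3LYP-D3(BJ)/def2-SVP amounts to -6.8 kcal/mol, the cyclopropyl member's to -5.8 kcal/mol: a difference of 1.0 kcal/mol, too close to call.

The 3-chlorophenyl member has a reaction energy of -9.2 kcal/mol at ωB97M-V/def2-TZVP, the cyclopropyl member one of -7.4 kcal/mol: a difference of 1.8 kcal/mol, and the 3-chlorophenyl member lies lower.

The difference, the cyclopropyl member's reaction energy less the 3-chlorophenyl member's, is itself a reaction energy: that of a formal exchange, the cyclopropyl member's reaction run forwards and the 3-chlorophenyl member's run backwards.

As the level changes, the 3-chlorophenyl member's reaction energy shifts by -2.4 kcal/mol, the cyclopropyl member's by -1.6 kcal/mol; the difference reads +1.0 kcal/mol at B3LYP-D3(BJ)/def2-SVP and +1.8 kcal/mol at ωB97M-V/def2-TZVP and so changes by 0.8 kcal/mol.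

Within the class (196 counted pairs from 185 reactions), signs aside, the median is 1.6 kcal/mol for a reaction energy's shift and 0.6 kcal/mol for a difference's change, and 1.2 kcal/mol bounds the change in eight pairs out of ten; a lower member is named at B3LYP-D3(BJ)/def2-SVP in 145 pairs; at ωB97M-V/def2-TZVP that member stays lower in 129, gives way in none, and the call is too close in 16; this pair is one of the pairs counted for the class.

Given a further pair from this class, estimate the difference at ωB97M-V/def2-TZVP by the one at B3LYP-D3(BJ)/def2-SVP; eight times out of ten the two lie within 1.2 kcal/mol; in 129 of the 145 ranked pairs the lower member stays the same; one reaction energy alone shifts by 1.6 kcal/mol in the median, at least double the 0.6 kcal/mol of a difference; whether either level is right in itself, these counts do not say.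

This pair: a change of 0.8 kcal/mol in the difference, within the 1.2 kcal/mol that covers eight pairs in ten; at B3LYP-D3(BJ)/def2-SVP no lower member can be named, while at ωB97M-V/def2-TZVP the 3-chlorophenyl member lies lower.

How often such an estimate holds was counted on some computed cases of the class; for further cases it may hold less often.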